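For the reaction `[n:1]1c2c([nH]c(n2-c2c(F)cccc2)=O)cc(C)c1.c1(F)ccc([CH2:4][Br:5])cc1>>c1c(C)cc2[nH]c(n(-c3ccccc3F)c2[n+:1]1[CH2:4]c1ccc(F)cc1)=O.[Br-:5]`, what is the barrier, and how many different correct numbers can one saddle point carry?

N1-C4 forms and C4-Br5 breaks. N1 is a ring nitrogen of the substrate and carries no hydrogen, C4 is the methylene carbon of the fluorobenzyl bromide, and Br5 is the halogen bonded to it. In the products N1 bears a formal positive charge and Br5 stands alone as bromide. The bonds of the methyl group and of the fluorophenyl group of the substrate stay as drawn. The change drawn is an SN2 attack on an alkyl halide by the ring nitrogen of a pyridine-type heteroarene.

Three things are open. How high is the saddle point? Which kind of energy is meant? From which zero is the count made?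

Throughout this answer, barriers start from the separate molecules, in gas-phase electronic energy, unless noted. The source of the geometries and energies is a neural network potential, OrbMol v2. The step on this convention has a 24.7 kcal/mol barrier, in electronic energy, above the isolated molecules. The path was followed from a single initial conformer.

The kind of energy comes next. The treatment of low modes after Grimme places each vibration's entropy between that of a harmonic oscillator and that of a free rotor, with softer vibrations standing closer to the rotor, while zero-point energy and enthalpy stay harmonic. Free energy (low modes after Grimme, at 298 K and 1 atm) in place of electronic energy lifts the barrier measured from the separated molecules by 14.4 kcal/mol. The same saddle point then carries a 39.1 kcal/mol barrier, in free energy, above the isolated molecules.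

The zero comes last. Two reactants offer two candidates: the molecules apart, and the two partners lying together in one minimum. The second zero gives a 33.2 kcal/mol barrier, in electronic energy, above the complex of the two partners. Counting from the complex of the two partners instead of the separate molecules puts 8.5 kcal/mol on the electronic barrier. Beside it stands a 33.8 kcal/mol barrier, in free energy, above the complex of the two partners. The potential imitates ωB97M-V/def2-TZVPD.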